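Which bonds change in `C[C:5]([C:3](=[O:1])[NH:4]N)=[CH2:2]>>C[C:5](=[C:3]=[O:1])[CH2:2][NH:4]N`, and what barrier does the calculation give for this step?

C2-N4 has to form and N4-C3 has to break. The steps of its class are taken from two public data sets and computed anew: those in which the same pattern of bonds between the same elements forms, breaks and changes in order.

Start with the reactant, a hydrazide. C3 is a carbonyl carbon: it carries O1 by a double bond, and its single bond to N4 is the amide link. N4 bears one hydrogen and a second nitrogen, an unlabelled one with two hydrogens of its own, and these two nitrogens form the hydrazine end of the molecule. C3 also has a single bond to C5. C5 is an alkene carbon: it bears a methyl group and a double bond to C2, and C2 is a methylene end with two hydrogens. Read along the chain, the carbons run C2, C5, C3, with N4 attached at the C3 end, and C2 and N4 share no bond in the reactant.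

So N4 trades C3 for C2 as its carbon partner, and it keeps its hydrogen and the second nitrogen. C2-C5 drops to a single bond. C5-C3 rises to a double bond. No hydrogen changes its atom, and the methyl group stays on C5. At the saddle point four of the five labelled atoms, C2, C5, C3 and N4, form a ring, and a bond that changes only in its computed order, C3-O1, lies outside it.

The product is a ketene: C3 now bears O1 and C5, each by a double bond, and a new methylene link, C2, ties C5 to N4.

The geometries come from B3LYP-D3(BJ)/def2-SVP; the barriers, electronic energies in the gas phase, count from the minimum at the reactant end of the path. From M06-2X/def2-TZVP to ωB97M-V/def2-TZVP this step's barrier goes from 62.8 kcal/mol to 61.6 kcal/mol: by -1.2 kcal/mol. The 181 steps of its class computed alike show -1.5 kcal/mol in the median for that change, eight of ten between -2.2 kcal/mol and -0.9 kcal/mol: this step lies inside that span. The barrier at M06-2X/def2-TZVP with the class's median added came within 0.7 kcal/mol of the barrier at ωB97M-V/def2-TZVP in eight of ten or more of these steps: allow for as much on a next step of the class. For this step the sum is 61.3 kcal/mol and the barrier at ωB97M-V/def2-TZVP 61.6 kcal/mol: 0.3 kcal/mol apart, within the allowance; without the median added the miss is 1.2 kcal/mol; this step is one of the 181 steps counted.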